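Let us put on the board what the forecaster had to go on, the structures and the bonds that must change: `N/[N:6]=[C:8](\N)C[C:7](=O)[NH:1]O>>N[N:6]([C@@:8]1(N)C[C:7]1=O)[NH:1]O`. The reactant `N/[N:6]=[C:8](\N)C[C:7](=O)[NH:1]O` carries a hydrazone carbon, C8, with an amino group on it, one methylene away from the amide carbon C7, whose nitrogen N1 bears a hydroxyl group. Three things must happen. C7-C8 forms, and with the methylene between them a three-membered ring closes. N1-C7 breaks. N1-N6 forms, so the hydroxylamino nitrogen ends up on the hydrazone nitrogen. The drawn double bond C8-N6 drops to a single bond. The reacting atoms C7, C8, N6 and N1 make a ring of four atoms.

What would one expect from the drawing alone? The forecaster reasoned that the small ring would be costly, that the amide bond to be cut should be strong, that the double bond would be given up and that the new nitrogen-nitrogen bond should be weak, and expected a very large barrier. It also reasoned that the new ring bond should still be long at the saddle point, while the amide bond, with N1 being caught by N6 as it departs, should already have stretched appreciably. On that reasoning the cleavage was expected to run ahead of the ring closure.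

Now we turn to the geometry that B3LYP-D3(BJ)/def2-SVP gives in the gas phase. The saddle point shows C7-C8 at 1.57 Å and N1-N6 at 1.80 Å and N1-C7 at 1.61 Å at the transition state. For the ring bond, the forecast of 2.05 Å for C7-C8 came out 0.48 Å too long. For the amide bond, the forecast of 1.95 Å for N1-C7 came out 0.34 Å too long.

How far has each bond come? By bond order, C7-C8 has come 83% of the way from its reactant to its product Wiberg bond order, and N1-C7 has come 45% of the way from its reactant to its product Wiberg bond order. On which of the two is further: the blind forecast that N1-C7 would be further along than C7-C8 at the transition state does not hold: at the transition state C7-C8 is further along than N1-C7. The whole path tells us that along the path N1-C7 lags behind C7-C8.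

And the price of the climb? This level gives a barrier of 109.9 kcal/mol in electronic energy above the minimum at the reactant end of the path. The step ends at a reaction energy of 79.7 kcal/mol in electronic energy. On the height, the forecast of 57.0 kcal/mol for the barrier in electronic energy came out 52.9 kcal/mol too low.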